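What price does this one molecule pay to come apart into two? We put the step on the board: `O=S1(=O)c2ccccc2C(=N1)N1CCN(CC1)CCCCN1C(=O)CC2(CC1=O)C[CH2:8][C@H:6](C2)[O:4][C:1](C)=[O:5]>>[C:1]([OH:5])(C)=[O:4].[CH:8]1=[CH:6]CC2(CC(=O)N(CCCCN3CCN(C4c5c(cccc5)S(=O)(=O)N=4)CC3)C(=O)C2)C1`. The drawing shows a loss of acetic acid from an acetate.

Let us read the left side. The ester group sits on a five-membered ring, and that ring shares one carbon with a six-membered ring. C1 is the carbonyl carbon of the acetate, with O5 doubly bonded and O4 singly bonded. O4 joins the acetate to C6, and C8, the ring neighbour of C6, carries H8. No second molecule stands on the left, so H8 leaves C8 for O5 of the same acetate. Two bonds break, O4-C6 and C8-H8, and O5-H8 forms. C1-O5 falls to a single bond, C1-O4 rises to a double bond, and C6-C8 rises to a double bond.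

So we have questions for the saddle point. Does H8 sit closer to C8 or to O5? How far has O4 moved from C6? On the board we have an O4-C6 length of 1.44 Å at the path's start and C8-H8 at 1.09 Å in the path's first minimum. Against these stand O5-H8 at 1.35 Å and O4-C6 at 2.02 Å and C8-H8 at 1.28 Å at the saddle point.

How far has each bond changed there? Here, GFN2-xTB provided the bond orders, of Wiberg's kind. The three bonds that form or break carry an O5-H8 bond order of 0.32 in the transition structure, an O4-C6 bond order of 0.32 and a C8-H8 bond order of 0.50. In the acetate and the ring we find a C1-O5 bond order of 1.45, a C1-O4 bond order of 1.44 and a C6-C8 bond order of 1.36.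

Now the price. The neural network potential OrbMol v2 provided energies and structures. The potential approximates ωB97M-V/def2-TZVPD. A small network taught on like steps at the potential's target DFT level adjusted the electronic energies and left the geometries unchanged. From here on, gas-phase free energy (Grimme's treatment of low modes, 1 atm and 298 K) is meant, measured from the starting minimum. The molecule pays a 40.6 kcal/mol barrier. And where does the step finish? The calculation closes it with an energy of reaction of -1.4 kcal/mol between the minima at either end, the products staying together as one complex. The path was traced from one initial conformer. The thermal terms come from the potential without the correction.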